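Can you take me through this step bond by bond, and tell me what margin to keep on its barrier for a further step?

Gladly, and we start with the reactant as drawn, `C[Si](C)(C)C[C:11]1=[CH:4][C@H:1]2[N:5]=[N:2][C@:10]1(C)[N:8]=[N:9]2`. Two bridgehead carbons, C1 and C10, are joined by three bridges of two atoms each: C4 and C11, N5 and N2, N8 and N9. C10 bears a methyl group, and its neighbour C11 carries the trimethylsilylmethyl group. C1 bears a hydrogen, and its neighbour C4 bears a hydrogen too. Each bridge holds a double bond. The whole step, as drawn, is `C[Si](C)(C)C[C:11]1=[CH:4][C@H:1]2[N:5]=[N:2][C@:10]1(C)[N:8]=[N:9]2>>C[Si](C)(C)C[c:11]1[c:10](C)[n:2][n:5][cH:1][cH:4]1.[N:9]#[N:8]`. As drawn, from left to right, this step is a retro-Diels-Alder loss of dinitrogen from the bicyclic adduct of an azine and an alkyne.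

Two bonds break, C10-N8 and N9-C1, and both belong to the same bridge. That bridge leaves as dinitrogen, `[N:9]#[N:8]`, and N8-N9 becomes its triple bond. The step forms no new bond between atoms that were apart. What remains is a single six-membered ring with two adjacent nitrogens, `C[Si](C)(C)C[c:11]1[c:10](C)[n:2][n:5][cH:1][cH:4]1`, a pyridazine. In that ring C10-N2, C10-C11, C1-N5 and C1-C4 gain double-bond character, while N5-N2 and C11-C4 give up double-bond character. C10 and C1, each with four neighbours in the reactant, now have three.

One level throughout, B3LYP-D3(BJ)/def2-SVP, geometries and harmonic frequencies included; 298.15 K, an ideal gas at 1 atm; in this class one molecule passes through the saddle point; each barrier is taken from the reactant at its lowest located minimum. The Gibbs free energy of activation is the electronic barrier plus the changes in zero-point energy and thermal enthalpy, plus the entropy term, which is minus the temperature times the change in entropy. This step's correction, -1.9 kcal/mol, is the barrier in free energy, 0.8 kcal/mol, less the electronic barrier, 2.7 kcal/mol. A lone molecule gives up neither its translation nor much of its rotation on the way up, so the entropy term stays small: -1.0 kcal/mol. Counted over 53 of the class's steps, the correction has a median of -0.8 kcal/mol; the middle four fifths reach from -1.0 kcal/mol to -0.7 kcal/mol; the step told here lies under that range. The electronic barrier of a further step, lowered by 0.8 kcal/mol, estimates the barrier in free energy; the margin, 0.2 kcal/mol, was enough for at least four in five counted steps. Here: 2.7 kcal/mol less 0.8 kcal/mol leaves 1.9 kcal/mol, against 0.8 kcal/mol computed: 1.1 kcal/mol apart, outside the margin.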